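`C[Si:1](C)(C)[O:5]/[CH:8]=[CH:9]\[C:6](C1OCCO1)=[O:2]`

A trimethylsilyl group sits on O5, and O5 is bonded to C8, one end of the carbon-carbon double bond C9-C8. The other end of that double bond, C9, carries C6, a carbonyl carbon whose oxygen is O2. C6 also bears a ring substituent. That ring has five members, two of them oxygens. Starting from silicon, the chain to O2 runs through O5, C8, C9 and C6. The step is drawn as `C[Si:1](C)(C)[O:5]/[CH:8]=[CH:9]\[C:6](C1OCCO1)=[O:2]>>C[Si:1](C)(C)[O:2]/[C:6](C1OCCO1)=[CH:9]\[CH:8]=[O:5]`. The step drawn here, read from left to right, is a 1,5-shift of a silyl group between the two oxygens of a silyl enol ether of a 1,3-dicarbonyl compound.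

In the drawing, O2-Si1 forms and O5-Si1 breaks. C6-C9 rises to a double bond, C8-O5 rises to a double bond, C9-C8 drops to a single bond and O2-C6 drops to a single bond. The trimethylsilyl group therefore ends on O2, C8 ends as an aldehyde carbon bearing one hydrogen, and C6 keeps its ring substituent.

How high is the saddle point between these two structures? How far does the quoted number move when the same geometries are evaluated at other levels of theory, and how far when a continuum medium is introduced? Where does the step end, relative to its start?

As the convention for all that comes, the level is ωB97M-V/def2-TZVP//B3LYP-D3(BJ)/def2-SVP in the gas phase and the energies are given in electronic energy, unless something else is named; a barrier is counted from the reactant at its lowest located minimum. The step has a barrier of 12.6 kcal/mol in electronic energy above the reactant at its lowest located minimum at ωB97M-V/def2-TZVP//B3LYP-D3(BJ)/def2-SVP in the gas phase.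

That figure is one of several for the same saddle point. The barrier in electronic energy above the reactant at its lowest located minimum in the gas phase, always with the saddle point and the minima on both sides as optimised at B3LYP-D3(BJ)/def2-SVP, comes to 11.9 kcal/mol at B3LYP-D3(BJ)/def2-SVP, 14.8 kcal/mol at M06-2X/6-311+G(d,p), 11.7 kcal/mol at PBE0-D3(BJ)/def2-TZVP, 14.9 kcal/mol at ωB97X-D/6-311+G(d,p) and 12.6 kcal/mol at ωB97M-V/def2-TZVP. Three of these levels can also be set directly against the level of the geometries. In electronic energy in the gas phase, the change from B3LYP-D3(BJ)/def2-SVP to M06-2X/6-311+G(d,p)//B3LYP-D3(BJ)/def2-SVP raises the barrier, counted from the reactant at its lowest located minimum, by 2.9 kcal/mol. Likewise, in electronic energy in the gas phase, the change from B3LYP-D3(BJ)/def2-SVP to ωB97X-D/6-311+G(d,p)//B3LYP-D3(BJ)/def2-SVP raises the barrier, counted from the reactant at its lowest located minimum, by 3.0 kcal/mol. By contrast, in electronic energy in the gas phase, the change from B3LYP-D3(BJ)/def2-SVP to PBE0-D3(BJ)/def2-TZVP//B3LYP-D3(BJ)/def2-SVP moves the barrier, counted from the reactant at its lowest located minimum, by 0.2 kcal/mol, which counts as about the same.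

The medium comes next, with two continuum treatments for each of two solvents. Going from the gas phase to a conductor-like polarizable continuum model of acetonitrile at B3LYP-D3(BJ)/def2-SVP, in electronic energy, raises the barrier, counted from the reactant at its lowest located minimum, by 1.2 kcal/mol, while going from the gas phase to the SMD (solvation model based on density) continuum model of acetonitrile at B3LYP-D3(BJ)/def2-SVP, in electronic energy, moves the barrier, counted from the reactant at its lowest located minimum, by 0.8 kcal/mol, which counts as about the same. For the second solvent, going from the gas phase to a conductor-like polarizable continuum model of toluene at B3LYP-D3(BJ)/def2-SVP, in electronic energy, moves the barrier, counted from the reactant at its lowest located minimum, by 0.6 kcal/mol, which counts as about the same, and going from the gas phase to the SMD (solvation model based on density) continuum model of toluene at B3LYP-D3(BJ)/def2-SVP, in electronic energy, moves the barrier, counted from the reactant at its lowest located minimum, by 0.5 kcal/mol, which counts as about the same.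

There remains the question of where the step leads. The path has a reaction energy in electronic energy between the minima at the two ends of the path at B3LYP-D3(BJ)/def2-SVP in the gas phase that comes to -2.5 kcal/mol. The step has a reaction energy in electronic energy between the minima at the two ends of the path at ωB97M-V/def2-TZVP//B3LYP-D3(BJ)/def2-SVP in the gas phase that comes to -2.3 kcal/mol.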